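Let us begin with what the forecaster could see, and you can see the same: the structures, the bonds that change, the level, the medium and the question asked. Hidden from it was every number of the calculation.

Here is the step as drawn: `CO[Si](OC)(OC)[c:6]1[n:11][n:10][cH:1][n:8][n:7]1.[CH:4]#[CH:5]>>CO[Si](OC)(OC)[C@@:6]12[N:11]=[N:10][C@@H:1]([N:8]=[N:7]1)[CH:5]=[CH:4]2`. The step drawn here, read from left to right, is a Diels-Alder reaction of an azine with an alkyne. Partner A is `CO[Si](OC)(OC)[c:6]1[n:11][n:10][cH:1][n:8][n:7]1`, which bears C1, C6, N7, N8, N10 and N11, and partner B is `[CH:4]#[CH:5]`, which bears C4 and C5.

Look at partner A. Its six-membered ring holds four nitrogens and two carbons, C1 and C6, set opposite each other. C1 carries a hydrogen, and C6 carries the trimethoxysilyl group. Which bonds must form? Two of them, C6-C4 and C1-C5. Partner B then bridges C6 and C1, and the product is a bicycle. C4-C5, a triple bond in partner B, is a double bond in the product. N7-N8 and N11-N10 are drawn there as double bonds too.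

What would you reason from that alone? Start with the height of the barrier. The forecaster reasoned that the electron-poor ring would accept density from partner B. It thought partner B a sluggish partner for this purpose. The forecaster expected the two new carbon-carbon bonds to pay for what the ring gives up. It judged that the passage from the complex to a tight transition state should add to the cost in free energy. The forecaster inferred a definite figure for the barrier from these points.

Next, the two forming bonds. They would differ, the forecaster reasoned, because the two reacting carbons differ. The forecaster expected the three methoxy arms on silicon to hinder the approach of partner B at C6. It reasoned that silicon should also perturb the orbital coefficient at C6. The forecaster concluded that C1-C5 should be the shorter forming bond at the transition state. It gave each of the two bonds a length of its own.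

And the look of the transition state? The forecaster assumed that the forward step would release energy. It pictured the forming bonds as still long at the saddle point. The forecaster concluded that the transition state should be early.

Now let us open the calculation. One convention comes ahead of any energy: unless the sentence names something else, read every energy as free energy (harmonic, 1 atm) at ωB97M-V/def2-TZVP on geometries from B3LYP-D3(BJ)/def2-SVP in the gas phase and every barrier as measured from the complex of the two partners. The path runs in one stage. For the step as a whole, the calculation arrives at a reaction energy that comes to -31.1 kcal/mol between the minima at the two ends of the path, in free energy (harmonic, 1 atm) at ωB97M-V/def2-TZVP//B3LYP-D3(BJ)/def2-SVP in the gas phase. How high is the pass on the way there? Crossing it takes a barrier of 22.6 kcal/mol above the complex of the two partners, in free energy (harmonic, 1 atm) at ωB97M-V/def2-TZVP//B3LYP-D3(BJ)/def2-SVP in the gas phase. The blind forecast of 24.0 kcal/mol for the barrier in free energy (harmonic, 1 atm) above the complex of the two partners at ωB97M-V/def2-TZVP//B3LYP-D3(BJ)/def2-SVP in the gas phase came out 1.4 kcal/mol too high, which counts as a hit.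

Let us walk onto that pass and look at the geometry. In the optimised structure you find a C6-C4 distance of 2.23 Å at the transition state. The forecast of 2.34 Å for C6-C4 came out 0.11 Å too long, which counts as a hit. Now cross the ring to the other forming bond, where the saddle point has a C1-C5 distance of 2.11 Å. The forecast of 2.20 Å for C1-C5 came out 0.09 Å too long, which counts as a hit. Set the two side by side: C1-C5 at the transition state, 2.11 Å, is shorter than C6-C4, 2.23 Å. For scale, the path ends with a C6-C4 distance of 1.49 Å at the product end of the path and a C1-C5 distance of 1.49 Å.

How far have the bonds travelled by the saddle point? You need a measure for that, and here it is: the bond orders are of Wiberg's kind, in the IAO basis and the charges are IAO charges, at B3LYP-D3(BJ)/def2-SVP. On this measure you read a bond order of 0.30 for C6-C4 at the transition state and a bond order of 0.36 for C1-C5. What about the nitrogen pairs of the ring? They stand at a bond order of 1.60 for N7-N8 and a bond order of 1.60 for N11-N10. Two of the ring's carbon-nitrogen bonds show a bond order of 1.24 for C6-N7 and a bond order of 1.24 for N8-C1. Partner B's own bond carries a bond order of 2.54 for C4-C5.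

Expressed as progress, C6-C4 has covered 29% of the way to its product bond order, and C1-C5 has covered 34% of the way to its product bond order. The two forming bonds have made 31% of their change in bond order on average, and the same point has a synchronicity of 0.92 at the transition state. That brings you to the position of the saddle point on the path: the blind forecast that the transition state would be early holds: the transition state is early.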